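In `C[c:9]1[n:7][n:5][cH:6][n:4][n:11]1` the six-membered ring holds four nitrogens and two carbons: C9 carries a methyl group and has N7 and N11 as neighbours, while C6 carries a hydrogen and has N5 and N4 as neighbours. In `c1ccc(C[CH:8]=[CH2:3])cc1` the alkene has a terminal methylene end, C3, and a second carbon, C8, that carries a hydrogen and the benzyl group. The two molecules combine as `C[c:9]1[n:7][n:5][cH:6][n:4][n:11]1.c1ccc(C[CH:8]=[CH2:3])cc1>>C[C@@:9]12[N:7]=[N:5][C@@H:6]([N:4]=[N:11]1)[C@@H:8](Cc1ccccc1)[CH2:3]2`. As drawn, from left to right, this step is a Diels-Alder reaction of an azine with an alkene or allene. Two bonds form, C9-C3 and C6-C8: the methyl-bearing ring carbon is joined to the methylene end, and the hydrogen-bearing ring carbon to the benzyl-bearing alkene carbon. In the product C3-C8 drops to a single bond, N7-N5 rises to a double bond and N11-N4 rises to a double bond, with C9 and C6 as bridgeheads.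

The saddle point of this step and the minima on both sides were optimised at B3LYP-D3(BJ)/def2-SVP in the gas phase, and each further level is a single point on those structures. How high is the barrier on those structures? What does it come to with the dispersion term left out, what with another basis set, and what with two other functionals? And how large is each shift against the level of the geometry? Unless the sentence names something else, read every energy as electronic energy at B3LYP-D3(BJ)/def2-SVP in the gas phase and every barrier as measured from the separated molecules. This step has a 7.4 kcal/mol barrier above the separated molecules, in electronic energy at B3LYP-D3(BJ)/def2-SVP in the gas phase. With the dispersion term left out, the same structures give an 18.1 kcal/mol barrier above the separated molecules, in electronic energy at B3LYP/def2-SVP//B3LYP-D3(BJ)/def2-SVP in the gas phase. With the dispersion term kept and the basis set changed, the saddle point carries an 11.3 kcal/mol barrier above the separated molecules, in electronic energy at B3LYP-D3(BJ)/def2-TZVP//B3LYP-D3(BJ)/def2-SVP in the gas phase. A second functional, on the original basis set, gives a 4.1 kcal/mol barrier above the separated molecules, in electronic energy at PBE0-D3(BJ)/def2-SVP//B3LYP-D3(BJ)/def2-SVP in the gas phase. A third functional, on that basis set too, gives a 10.4 kcal/mol barrier above the separated molecules, in electronic energy at ωB97X-D/def2-SVP//B3LYP-D3(BJ)/def2-SVP in the gas phase.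

Now the reaction energies, in the same order of levels. The step itself comes with a reaction energy that comes to -24.9 kcal/mol between the separate, relaxed molecules of the two sides, in electronic energy at B3LYP-D3(BJ)/def2-SVP in the gas phase. Leaving out the dispersion term gives a reaction energy that comes to -15.5 kcal/mol between the separate, relaxed molecules of the two sides, in electronic energy at B3LYP/def2-SVP//B3LYP-D3(BJ)/def2-SVP in the gas phase. The changed basis set gives a reaction energy that comes to -19.4 kcal/mol between the separate, relaxed molecules of the two sides, in electronic energy at B3LYP-D3(BJ)/def2-TZVP//B3LYP-D3(BJ)/def2-SVP in the gas phase. The second functional gives a reaction energy that comes to -34.1 kcal/mol between the separate, relaxed molecules of the two sides, in electronic energy at PBE0-D3(BJ)/def2-SVP//B3LYP-D3(BJ)/def2-SVP in the gas phase. The third functional gives a reaction energy that comes to -29.9 kcal/mol between the separate, relaxed molecules of the two sides, in electronic energy at ωB97X-D/def2-SVP//B3LYP-D3(BJ)/def2-SVP in the gas phase.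

Set against the level of the geometry, each barrier carries a shift. For the dispersion term, at B3LYP-D3(BJ)/def2-SVP, in electronic energy, the D3(BJ) dispersion term lowers the barrier, counted from the separated molecules, by 10.7 kcal/mol. For the basis set, in electronic energy in the gas phase, the change from B3LYP-D3(BJ)/def2-SVP to B3LYP-D3(BJ)/def2-TZVP//B3LYP-D3(BJ)/def2-SVP raises the barrier, counted from the separated molecules, by 3.9 kcal/mol. For the second functional, in electronic energy in the gas phase, the change from B3LYP-D3(BJ)/def2-SVP to PBE0-D3(BJ)/def2-SVP//B3LYP-D3(BJ)/def2-SVP lowers the barrier, counted from the separated molecules, by 3.3 kcal/mol. Last, for the third functional, in electronic energy in the gas phase, the change from B3LYP-D3(BJ)/def2-SVP to ωB97X-D/def2-SVP//B3LYP-D3(BJ)/def2-SVP raises the barrier, counted from the separated molecules, by 3.0 kcal/mol. Outside that comparison, ωB97M-V/def2-TZVP, which benchmarks usually find more accurate, gives this step a reaction energy of -27.8 kcal/mol on the same geometries. ωB97M-V/def2-TZVP also gives this step a barrier of 11.8 kcal/mol, though it may overshoot there.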